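In `O=C[C:3](C=O)=[S+:1][O-:6]` two formyl groups sit on C3, and C3 is joined by a double bond to S1, which carries O6. In `[CH:9]#[C:7]C(C)=O` an acetyl group sits on C7, and C9 bears a hydrogen. The step as drawn is `O=C[C:3](C=O)=[S+:1][O-:6].CC(=O)[C:7]#[CH:9]>>CC(=O)[C:7]1=[CH:9][O:6][S:1][C:3]1(C=O)C=O`.

The step drawn here, read from left to right, is a 1,3-dipolar cycloaddition of a sulfine (a thiocarbonyl oxide) to an alkyne.

Two bonds form, C3-C7 and O6-C9, C3-S1 drops to a single bond, and C7-C9 drops from a triple to a double bond. The ring of the product holds five atoms: C3, C7, C9, O6 and S1.

How high is the barrier of this step? Is it one number, or several, once the kind of energy and the starting point of the count are varied?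

Here the level is ωB97M-V/def2-TZVP//B3LYP-D3(BJ)/def2-SVP in the gas phase, energies are told in electronic energy and a barrier is measured from the separated molecules, save where something else is named. On that footing the calculation gives a barrier that comes to 17.9 kcal/mol above the separated molecules, in electronic energy at ωB97M-V/def2-TZVP//B3LYP-D3(BJ)/def2-SVP in the gas phase.

What becomes of this saddle point in the other kinds of energy? The zero-point term comes in with a barrier that comes to 18.7 kcal/mol above the separated molecules, in electronic energy with zero-point energy at ωB97M-V/def2-TZVP//B3LYP-D3(BJ)/def2-SVP in the gas phase. Enthalpy brings a barrier that comes to 18.2 kcal/mol above the separated molecules, in enthalpy at ωB97M-V/def2-TZVP//B3LYP-D3(BJ)/def2-SVP in the gas phase. Free energy brings a barrier that comes to 32.0 kcal/mol above the separated molecules, in free energy (harmonic, 1 atm) at ωB97M-V/def2-TZVP//B3LYP-D3(BJ)/def2-SVP in the gas phase. The treatment of the low modes yields a barrier that comes to 32.6 kcal/mol above the separated molecules, in free energy (low modes after Grimme, 1 atm) at ωB97M-V/def2-TZVP//B3LYP-D3(BJ)/def2-SVP in the gas phase.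

One choice remains within the free energy. The standard state of a free energy is the reference pressure or concentration at which every species is taken to stand, and for a dissolved species this is a fixed molar concentration. Taken on the molar footing, the saddle point carries a barrier that comes to 30.7 kcal/mol above the separated molecules, in free energy (low modes after Grimme, 1 M) at ωB97M-V/def2-TZVP//B3LYP-D3(BJ)/def2-SVP in the gas phase.

From where is the barrier counted? Beside the separated molecules stands a second zero, the complex of the two partners at the reactant end of the path. There the calculation arrives at a barrier that comes to 25.4 kcal/mol above the complex of the two partners, in electronic energy at ωB97M-V/def2-TZVP//B3LYP-D3(BJ)/def2-SVP in the gas phase. The same zero serves for the free energy, with a barrier that comes to 26.7 kcal/mol above the complex of the two partners, in free energy (low modes after Grimme, 1 M) at ωB97M-V/def2-TZVP//B3LYP-D3(BJ)/def2-SVP in the gas phase.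

How far apart do the two zeros lie on the geometry level? Counted from the complex of the two partners the barrier in electronic energy at B3LYP-D3(BJ)/def2-SVP in the gas phase is 10.2 kcal/mol higher than counted from the separated molecules. Keep basis-set superposition in mind: with a double-zeta basis, partners that sit close use each other's basis functions, so the complex and the saddle point both come out a few kcal/mol too low relative to the separated molecules.

Where does the step lead? It ends in `CC(=O)C1=COSC1(C=O)C=O`, with the new ring closed. The path shows a -56.0 kcal/mol reaction energy between the minima at the two ends of the path, in electronic energy at B3LYP-D3(BJ)/def2-SVP in the gas phase. The step ends at a -49.2 kcal/mol reaction energy between the minima at the two ends of the path, in electronic energy at ωB97M-V/def2-TZVP//B3LYP-D3(BJ)/def2-SVP in the gas phase.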